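`[CH:4]#[N+:9][O-:5].C[C:7](C)=[CH2:1]`

Start with the bonds, as you always do. Two new bonds have to close: C4-C1 forms between the carbon end of `[CH:4]#[N+:9][O-:5]` and the methylene carbon of `[CH2:1]=[C:7](C)C`, and O5-C7 forms between the oxygen end and the carbon that bears the two methyl groups. What pays for them? C4-N9 drops to a double bond, and C1-C7 drops to a single bond. The whole step reads `[CH:4]#[N+:9][O-:5].C[C:7](C)=[CH2:1]>>C[C:7]1(C)[O:5][N:9]=[CH:4][CH2:1]1`, and the product `CC1(C)CC=NO1` holds one ring.

What does the saddle point look like? The reacting atoms C1, C4, N9, O5 and C7 form a ring of five atoms there. That saddle point and the minima on both sides of it were optimised at B3LYP-D3(BJ)/def2-SVP in the gas phase. Every other level you meet today is a single point on those structures.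

Now the questions for you. How high is the barrier? And how does the number you quote depend on the level you quote it at? To talk about energies you need a convention: unless something else is named, an energy here is an electronic energy at B3LYP-D3(BJ)/def2-SVP in the gas phase, and a barrier is counted from the separated molecules.

Take the shifts before the barriers themselves, one level after the other. Keep the hybrid of the geometry's own level in the name and exchange what stands around it: in electronic energy in the gas phase, the change from B3LYP-D3(BJ)/def2-SVP to B3LYP/6-31G(d)//B3LYP-D3(BJ)/def2-SVP raises the barrier, counted from the separated molecules, by 3.4 kcal/mol (this shift includes the effect of dropping the dispersion correction). Then go on to the remaining level, with another name in front of the slash and another behind it: in electronic energy in the gas phase, the change from B3LYP-D3(BJ)/def2-SVP to ωB97X-D/6-311+G(d,p)//B3LYP-D3(BJ)/def2-SVP raises the barrier, counted from the separated molecules, by 4.5 kcal/mol.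

Which barriers stand behind these two shifts? Here they are in the same order of levels: with the saddle point and the minima on both sides kept as optimised at B3LYP-D3(BJ)/def2-SVP, the barrier in electronic energy above the separated molecules in the gas phase comes to 9.6 kcal/mol at B3LYP-D3(BJ)/def2-SVP, 13.0 kcal/mol at B3LYP/6-31G(d) and 14.1 kcal/mol at ωB97X-D/6-311+G(d,p).

And the other side of the step, from the two molecules to the ring compound? At the geometry's own level the calculation finds a reaction energy in electronic energy between the separate, relaxed molecules of the two sides at B3LYP-D3(BJ)/def2-SVP in the gas phase that comes to -45.0 kcal/mol. The second level yields a reaction energy in electronic energy between the separate, relaxed molecules of the two sides at B3LYP/6-31G(d)//B3LYP-D3(BJ)/def2-SVP in the gas phase that comes to -45.2 kcal/mol. For the third level you write down a reaction energy in electronic energy between the separate, relaxed molecules of the two sides at ωB97X-D/6-311+G(d,p)//B3LYP-D3(BJ)/def2-SVP in the gas phase that comes to -49.2 kcal/mol.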